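The bonds to be made and broken stand in `C#[C:9][C:7](=O)C/[CH:3]=[CH:5]\N>>C#[C:9][CH:5](N)[CH:3]1C[C:7]1=O`: C7-C3 and C5-C9 form, and C7-C9 breaks. A class means here the same pattern of bonds that form, break or change their order, between the same elements; its members are steps of two public data sets, computed anew. C5-C3 drops to a single bond in the same step. The reactant, `C#[C:9][C:7](=O)C/[CH:3]=[CH:5]\N`, is an open chain of six carbon atoms with an oxygen on C7 and a nitrogen on C5. At one end stands an ethynyl group, attached through C9 to the carbonyl carbon C7. C7 carries the doubly bonded oxygen and has a methylene group as its other neighbour. That methylene group links C7 to C3, so C7 and C3 are one carbon apart along the chain. C3 and C5 share the carbon-carbon double bond. Each of them bears one hydrogen; C3 has the methylene group as its other neighbour and C5 an amino group, and the drawing places these two groups cis across the double bond. C9 carries the triple bond, which is drawn in both structures, as is the carbonyl group on C7. At the saddle point C7, C3, C5 and C9 form a ring of four atoms. In the product, `C#[C:9][CH:5](N)[CH:3]1C[C:7]1=O`, the new bond C5-C9 puts the ethynyl group on C5, so C5 bears a hydrogen, the amino group, the ethynyl group and C3. The new bond C7-C3 closes a three-membered ring of C7, the methylene carbon and C3: a cyclopropanone with its carbonyl group at C7, and with one hydrogen and C5 on C3. Electronic energies in the gas phase, barriers from the minimum at the reactant end of the path; both levels on geometries from B3LYP-D3(BJ)/def2-SVP. This step's barrier reads 76.5 kcal/mol at B3LYP/def2-SVP and 76.5 kcal/mol at B3LYP-D3(BJ)/def2-SVP, a move by 0.0 kcal/mol. Among the 256 steps of its class computed alike the median move is -0.5 kcal/mol; between -1.8 kcal/mol and +0.2 kcal/mol lie eight of ten: this step lies inside that span. Between B3LYP/def2-SVP and B3LYP-D3(BJ)/def2-SVP the class's median move is small, -0.5 kcal/mol: on a next step of this class computed alike it is the allowance that counts: 1.3 kcal/mol around the barrier at B3LYP/def2-SVP with the median added, as in eight of ten or more of these steps. This step's own sum, 76.0 kcal/mol, misses its barrier at B3LYP-D3(BJ)/def2-SVP by 0.5 kcal/mol: within the allowance; with nothing added the two barriers lie 0.0 kcal/mol apart; this step is one of the 256 steps counted.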